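`c1ccc(-[c:7]2[cH:4][cH:6]o[cH:8]2)cc1.FC(F)(F)[CH:5]=[O:9]`

What the drawing gives: a phenyl group sits on C7 of the furan ring, and C7 is flanked by C4 and C8. C8 and C6 are the two ring carbons bonded to the ring oxygen, with C6 next to C4. The other molecule is an aldehyde: C5 carries the trifluoromethyl group and is double-bonded to O9. Written out, the step is `c1ccc(-[c:7]2[cH:4][cH:6]o[cH:8]2)cc1.FC(F)(F)[CH:5]=[O:9]>>FC(F)(F)[C@@H:5]1[C@H:6]2O[C@H:8]([C:7](c3ccccc3)=[CH:4]2)[O:9]1`. The step drawn here, read from left to right, is a hetero-Diels-Alder reaction of a diene with a heterodienophile. Reading the two sides against each other, C6-C5 forms and C8-O9 forms, which closes a bridge across the ring through C5 and O9. C5-O9 drops to a single bond. C6-C4 and C7-C8 drop to single bonds, and C4-C7 rises to a double bond that still carries the phenyl group on C7.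

The forecaster reasoned that the trifluoromethyl group would make the aldehyde a far better electrophile and lower the barrier. The forecaster expected the aromatic stabilisation of the furan ring to work against this, along with the general reluctance of carbonyls to act as dienophiles. The forecaster concluded that the barrier should lie above that of a standard all-carbon cycloaddition with furan and below that of unactivated carbonyls. The forecaster reasoned that giving up the ring stabilisation should offset much of what the two new sigma bonds bring. It expected an exothermic reaction.

Convention from here on: unless the sentence names something else, read every energy as electronic energy at ωB97M-V/def2-TZVP on geometries from B3LYP-D3(BJ)/def2-SVP in the gas phase and every barrier as measured from the separated molecules. The transition state is endo, and the reacting atoms form a ring of six atoms there. The calculation finds a 13.5 kcal/mol barrier at ωB97M-V/def2-TZVP//B3LYP-D3(BJ)/def2-SVP in the gas phase, in electronic energy, above the separated molecules. For the height of the saddle point: the blind forecast of 20.0 kcal/mol for the barrier in electronic energy above the separated molecules at ωB97M-V/def2-TZVP//B3LYP-D3(BJ)/def2-SVP in the gas phase lies 6.5 kcal/mol over the calculated value.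

The reactant end of the path is a complex of the two partners, a starting point of its own. From there the same saddle point has an 18.9 kcal/mol barrier at ωB97M-V/def2-TZVP//B3LYP-D3(BJ)/def2-SVP in the gas phase, in electronic energy, above the complex of the two partners. How far apart do the two zeros lie? Counted from the complex of the two partners the barrier in electronic energy at B3LYP-D3(BJ)/def2-SVP in the gas phase is 7.7 kcal/mol higher than counted from the separated molecules. The depth of the complex is no sharp number here: in a double-zeta basis close partners borrow each other's basis functions, and that lowers both the complex and the transition state by a few kcal/mol against the separated molecules.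

Next, the geometries stay fixed and the method changes. The barrier in electronic energy above the separated molecules in the gas phase, always with the saddle point and the minima on both sides as optimised at B3LYP-D3(BJ)/def2-SVP, comes to 11.6 kcal/mol at B3LYP-D3(BJ)/def2-SVP, 17.1 kcal/mol at B3LYP/6-31G(d), 15.8 kcal/mol at B3LYP-D3(BJ)/def2-TZVP, 16.7 kcal/mol at ωB97X-D/def2-TZVP and 13.5 kcal/mol at ωB97M-V/def2-TZVP. Against the geometry's own level, going from B3LYP-D3(BJ)/def2-SVP to B3LYP/6-31G(d)//B3LYP-D3(BJ)/def2-SVP, in electronic energy in the gas phase, raises the barrier, counted from the separated molecules, by 5.5 kcal/mol. Likewise, going from B3LYP-D3(BJ)/def2-SVP to B3LYP-D3(BJ)/def2-TZVP//B3LYP-D3(BJ)/def2-SVP, in electronic energy in the gas phase, raises the barrier, counted from the separated molecules, by 4.2 kcal/mol. Then going from B3LYP-D3(BJ)/def2-SVP to ωB97X-D/def2-TZVP//B3LYP-D3(BJ)/def2-SVP, in electronic energy in the gas phase, raises the barrier, counted from the separated molecules, by 5.1 kcal/mol.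

Now where the step leads. The step has a reaction energy of -7.5 kcal/mol at ωB97M-V/def2-TZVP//B3LYP-D3(BJ)/def2-SVP in the gas phase, in electronic energy, between the separate, relaxed molecules of the two sides. The blind forecast of -9.0 kcal/mol for the reaction energy in electronic energy between the separate, relaxed molecules of the two sides at ωB97M-V/def2-TZVP//B3LYP-D3(BJ)/def2-SVP in the gas phase lies 1.5 kcal/mol under the calculated value and counts as a hit. The path has a reaction energy of -2.0 kcal/mol at ωB97M-V/def2-TZVP//B3LYP-D3(BJ)/def2-SVP in the gas phase, in electronic energy, between the minima at the two ends of the path. The same path has a reaction energy of 3.5 kcal/mol at B3LYP-D3(BJ)/def2-SVP in the gas phase, in electronic energy, between the minima at the two ends of the path.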